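`CO[B:7](OC)[C@@H:1]1[CH:3]=[CH:9][CH:4]=[C:6]1C#N>>CO[B:7](OC)[C:6]1(C#N)[CH:1]=[CH:3][CH:9]=[CH:4]1`

`CO[B:7](OC)[C@H:1]1[CH:3]=[CH:9][CH:4]=[C:6]1c1ccncc1>>CO[B:7](OC)[C:6]1(c2ccncc2)[CH:1]=[CH:3][CH:9]=[CH:4]1`

The pair shown is made of two reactions of a single class: from left to right as drawn, a [1,5]-sigmatropic shift of a boryl group around a cyclopentadiene ring each time.

The single change between the two reactions lies in the group on C6: the cyano member carries a cyano group there, and the 4-pyridyl member a 4-pyridyl group, bonded to C6 through the pyridine carbon opposite the ring nitrogen. On the left-hand side of each reaction stands a five-membered carbon ring of C1, C3, C9, C4 and C6, with double bonds between C3 and C9 and between C4 and C6. C1 has four single bonds: to hydrogen, to B7 of a dimethoxyboryl group, and to its ring neighbours C3 and C6. On the right-hand side, C6 is the ring carbon with four single bonds: to B7, to the varied group, and to its ring neighbours C1 and C4. For both members, the right-hand side has the new bond B7-C6, and B7-C1 is gone. In the ring of the right-hand side, C1-C3 and C4-C9 are double bonds, while C6-C4 and C9-C3 are single bonds. On the left-hand side, the varied group stands on C6, an atom whose bonds change, next to C1, which bears B7. On the right-hand side, the varied group shares C6 with B7.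

Reaction energies are ranked with their signs, the more negative being the lower, and not ranked at 1.0 kcal/mol or less apart; either member's reaction energy is a difference between the reactant and the product, each at its lowest located minimum: right-hand side less left-hand side; at neither level is a structure relaxed again: reactants and products stand as optimised at B3LYP-D3(BJ)/def2-SVP; only the level changes; the reaction energies stay electronic and in the gas phase.

At M06-2X/def2-TZVP the reaction energy of the cyano member is 7.3 kcal/mol and that of the 4-pyridyl member 9.4 kcal/mol; the two differ by 2.1 kcal/mol, with the cyano member the lower.

The cyano member has a reaction energy of 6.8 kcal/mol at ωB97M-V/def2-TZVP, the 4-pyridyl member one of 8.4 kcal/mol: a difference of 1.6 kcal/mol, and the cyano member lies lower.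

Run the 4-pyridyl member's reaction forwards and the cyano member's backwards, on paper: the energy of that exchange is the 4-pyridyl member's reaction energy less the cyano member's.

The cyano member's reaction energy shifts by -0.5 kcal/mol between M06-2X/def2-TZVP and ωB97M-V/def2-TZVP; the 4-pyridyl member's shifts by -1.0 kcal/mol; that takes the difference from +2.1 kcal/mol to +1.6 kcal/mol: a change of 0.5 kcal/mol.

From 53 reactions of this class 71 pairs were formed and counted: one reaction energy shifts by 0.1 kcal/mol and a pair's difference by 0.2 kcal/mol (median sizes); in eight pairs out of ten the difference changes by 0.3 kcal/mol at most; of 40 pairs with a lower member at M06-2X/def2-TZVP, that member is still the lower at ωB97M-V/def2-TZVP in 31, the other one in none, and the call is too close in 9; this pair was itself counted.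

If the pair is a new one of this class, the difference at M06-2X/def2-TZVP serves as the estimate at ωB97M-V/def2-TZVP, to within 0.3 kcal/mol eight times out of ten; of the 40 ranked pairs the ranking survives in 31; in this class one reaction energy alone shifts no more than a difference changes: 0.1 kcal/mol against 0.2 kcal/mol in the median; the accuracy of either level is not what these counts test.

Carried over unchanged, this pair's difference would be off by 0.5 kcal/mol, outside the 0.3 kcal/mol allowed; at M06-2X/def2-TZVP as at ωB97M-V/def2-TZVP, the lower reaction energy belongs to the cyano member.

How often such an estimate holds was counted on some computed cases of the class; for further cases it may hold less often.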